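At the reactant end of the path there are two molecules, and the drawing is all that may be trusted so far: `C[C:2]1=[CH:6][CH:9]=[C:8](c2ccco2)[CH2:11][CH2:13]1.Cl[C:12]#[CH:5]>>C[c:2]1[cH:6][cH:9][c:8](-c2ccco2)[cH:11][cH:13]1.Cl[CH:12]=[CH2:5]`. The step drawn here, read from left to right, is a transfer of two hydrogens from a cyclohexadiene to an alkyne, drawn as one step.

Read the atoms one by one. The first molecule, `C[C:2]1=[CH:6][CH:9]=[C:8](c2ccco2)[CH2:11][CH2:13]1`, holds a carbon ring of six atoms and, attached to it, a furan ring of five. In the carbon ring, C2 bears the methyl group and C8 bears the furan ring. C2 is double-bonded to C6, C8 is double-bonded to C9, and a single bond joins C6 to C9. C11 and C13 are bonded to one another, and each bears two hydrogens in the drawing; the ones that move are here called H11 on C11 and H13 on C13. In the second molecule, `[CH:5]#[C:12]Cl`, C5 and C12 share a triple bond, with chlorine on C12 and a hydrogen on C5.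

Now compare the two sides. H11 must leave C11 for C5, and H13 must leave C13 for C12. So H11-C5 and H13-C12 form, while H11-C11 and C13-H13 break. On the right the carbon ring is a benzene ring, and C5-C12 stands as a double bond. The drawing gives the two ends; what lies between them has to come from a calculation.

Here the level is B3LYP-D3(BJ)/def2-SVP in the gas phase, energies are told in electronic energy and a barrier is measured from the complex of the two partners, save where something else is named. The charges are IAO charges and the bond orders are of Wiberg's kind, in the IAO basis.

Start with H11 and C5, and with H13 and C12: how far apart do they stand at the opening of the stretch? At 5% of the stretch of the path in which the bonds change, the electronic energy at B3LYP-D3(BJ)/def2-SVP in the gas phase is 15.8 kcal/mol above the complex of the two partners, with H11-C5 at 1.90 Å (bond order 0.06), H13-C12 at 1.92 Å (0.05), H11-C11 at 1.10 Å (0.88), C13-H13 at 1.11 Å (0.88).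

C11 and C13 are the two carbons to watch next. Where does the transition state lie? The transition state comes at 44% of the stretch of the path in which the bonds change. How high must the energy climb to reach it? The calculation gives a barrier of 26.8 kcal/mol above the complex of the two partners, in electronic energy at B3LYP-D3(BJ)/def2-SVP in the gas phase. Beside it stands a barrier of 36.2 kcal/mol above the complex of the two partners, in electronic energy at ωB97M-V/def2-TZVP//B3LYP-D3(BJ)/def2-SVP in the gas phase. How far have the four bonds changed at that saddle point? At the transition state the four forming and breaking bonds stand, on average, at 32% of their change in bond order; under 40% counts as early and over 60% as late, so it is early; the per cent of the stretch measures something else, the place on the way.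

A mean can hide a gap, so test it pair by pair. Has H13-C12 outrun H11-C5 at the saddle point? At the transition state, H13-C12 and H11-C5 are about equally far along. And C13-H13 against H11-C11? C13-H13 and H11-C11 are about equally far along at the transition state.

One snapshot proves little about the whole path. Over the path, does H11-C5 change in company with H13-C12, or does one bond go first? Along the path H13-C12 and H11-C5 change together. And the two bonds that break, C13-H13 and H11-C11: do they change as a pair, or one after the other? Along the path C13-H13 and H11-C11 change together. Along the path the bonds change in one stage.

Which carbon holds H11 near the close of the stretch, C11 or C5, and which holds H13, C13 or C12? At 98% of the stretch of the path in which the bonds change, the electronic energy at B3LYP-D3(BJ)/def2-SVP in the gas phase is 32.0 kcal/mol below the complex of the two partners, with H11-C5 at 1.09 Å (bond order 0.90), H13-C12 at 1.07 Å (0.88), H11-C11 at 1.98 Å (0.03), C13-H13 at 1.75 Å (0.06).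

From the point at 98% of that stretch the energy has 26.5 kcal/mol yet to fall to the minimum at the product end of the path. For the step as drawn, the calculation finds a -58.5 kcal/mol reaction energy between the minima at the two ends of the path, in electronic energy at B3LYP-D3(BJ)/def2-SVP in the gas phase.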